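Look at the drawn structures before anything else. In `COC(=O)[C:9](C)=[N+:2]=[N-:1]` the carbon C9 carries a methyl group and a methyl ester group, and it is bonded to N2, which is bonded to the terminal nitrogen N1. In `CCOC[C:5]#[CH:6]` the triple bond joins C5 and C6. C5 carries a methylene group that leads through an ether oxygen to an ethyl group, and C6 carries a hydrogen.

Now the step as drawn: `COC(=O)[C:9](C)=[N+:2]=[N-:1].CCOC[C:5]#[CH:6]>>CCOC[C:5]1=[CH:6][C@:9](C)(C(=O)OC)[N:2]=[N:1]1`.

The step drawn here, read from left to right, is a 1,3-dipolar cycloaddition of a diazo compound to an alkyne.

Which bonds have to change? C9-C6 forms and N1-C5 forms, so a ring closes. In the product you count five ring atoms: C5, C6, C9, N2 and N1. C9-N2 drops to a single bond. C6-C5, a triple bond on the left, is a double bond on the right. And what has become of the groups? C9 still holds its methyl and ester groups, C5 its methylene group, and C6 its hydrogen.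

Where does the calculation come in? The saddle point and the minima on both sides were optimised at B3LYP-D3(BJ)/def2-SVP, and every other level here is a single point on those geometries. At the saddle point the reacting atoms form a ring of five atoms, and the arrangement is s-trans: the carbonyl group on C9 has its oxygen on the side of its bond to C9 away from the double bond C9-N2.

How high is this saddle point, then, and how far does that number differ from level to level? For what comes now, unless something else is named, an energy here is an electronic energy at B3LYP-D3(BJ)/def2-SVP in the gas phase and a barrier is counted from the separated molecules.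

Take the other levels one at a time, shifts before barriers. With B3LYP-D3(BJ)/def2-SVP as the reference, B3LYP-D3(BJ)/def2-TZVP//B3LYP-D3(BJ)/def2-SVP gives a barrier, counted from the separated molecules, that is 3.1 kcal/mol higher, in electronic energy in the gas phase. Now a second functional on that same basis set: with B3LYP-D3(BJ)/def2-SVP as the reference, ωB97M-V/def2-TZVP//B3LYP-D3(BJ)/def2-SVP gives a barrier, counted from the separated molecules, that is 4.0 kcal/mol higher, in electronic energy in the gas phase. And a third functional, on the basis set of the geometry's own level: with B3LYP-D3(BJ)/def2-SVP as the reference, ωB97X-D/def2-SVP//B3LYP-D3(BJ)/def2-SVP gives a barrier, counted from the separated molecules, that is 3.2 kcal/mol higher, in electronic energy in the gas phase.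

And the barriers themselves? With the saddle point and the minima on both sides kept as optimised at B3LYP-D3(BJ)/def2-SVP, the barrier in electronic energy above the separated molecules in the gas phase comes to 13.5 kcal/mol at B3LYP-D3(BJ)/def2-SVP, 16.6 kcal/mol at B3LYP-D3(BJ)/def2-TZVP, 17.5 kcal/mol at ωB97M-V/def2-TZVP and 16.7 kcal/mol at ωB97X-D/def2-SVP.

What about the two ends of the step, the separate reactants and the product? The calculation arrives at a reaction energy that comes to -47.3 kcal/mol between the separate, relaxed molecules of the two sides, in electronic energy at B3LYP-D3(BJ)/def2-SVP in the gas phase. Beside it you have a reaction energy that comes to -40.3 kcal/mol between the separate, relaxed molecules of the two sides, in electronic energy at B3LYP-D3(BJ)/def2-TZVP//B3LYP-D3(BJ)/def2-SVP in the gas phase. Then there is a reaction energy that comes to -49.4 kcal/mol between the separate, relaxed molecules of the two sides, in electronic energy at ωB97M-V/def2-TZVP//B3LYP-D3(BJ)/def2-SVP in the gas phase. Last comes a reaction energy that comes to -53.5 kcal/mol between the separate, relaxed molecules of the two sides, in electronic energy at ωB97X-D/def2-SVP//B3LYP-D3(BJ)/def2-SVP in the gas phase.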